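Cyano and amide groups share one carbon in the reaction in front of you: `C[C:9](N)([C:6]#N)[C:2](N)=[O:4]>>C/[C:9](N)=[C:2](/N)[O:4][C:6]#N`. A class here gathers steps in which the same bonds change; in this step a carbon-oxygen bond forms, a carbon-carbon bond breaks, a carbon-carbon single bond becomes a double bond and a carbon-oxygen double bond becomes a single bond; its fellow members are steps that start from one molecule, from two public data sets, recomputed here. The class takes in which changing bonds share an atom and leaves out all else in a structure; in size the members go up to 10 non-hydrogen atoms.

What is the reactant? You are looking at a primary amide whose carbonyl carbon, C2, bears an amino group and a double bond to O4. Right next to C2 stands C9, a carbon with four non-hydrogen neighbours: a methyl group, an amino group, the cyano carbon C6 and C2 itself. Which atoms react? Four of them: C9, C6, C2 and O4. Where does the cyano group end up? Compare the two sides and you see it leave carbon for oxygen: C9-C6 breaks and C6-O4 forms. What happens along the chain between those two ends? C2-O4 drops to a single bond, and C9-C2 rises to a double bond. At the saddle point, the four reacting atoms form a ring of four atoms. And what is new in the product? It is a cyanate: O4 now bears the cyano group and links it to C2, which also bears its amino group, while C9 bears a methyl group and an amino group at the other end of the new carbon-carbon double bond.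

The two barriers told here count from the minimum at the reactant end of the path; in this class one molecule passes through the saddle point; all at B3LYP-D3(BJ)/def2-SVP, geometries and harmonic frequencies too, as an ideal gas at 298.15 K and 1 atm. Three terms lead from the electronic barrier to the free energy of activation: zero-point energy, thermal enthalpy, and minus the temperature times the entropy, each as a change. This step's barrier goes from 81.0 kcal/mol in electronic energy to 79.7 kcal/mol in free energy: by -1.3 kcal/mol. -1.8 kcal/mol is the median correction over 244 of the class's steps, and -3.2 kcal/mol to -0.4 kcal/mol holds four in five of them; the step told here lies inside that range. A margin of 1.4 kcal/mol around the electronic barrier less 1.8 kcal/mol took in at least four in five of these steps: keep it for a further step. Here: 79.2 kcal/mol with the median correction, 79.7 kcal/mol by the calculation: 0.5 kcal/mol apart, inside the margin.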